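`[RhH:5]<-1(<-[C-:1]#[O+])(<-[CH2:4]=[CH:3]1[C@H](c1ccccc1)[C@]1(O)C(=O)C=C(OC)C(=O)[C@@H]1O)(<-[C-]#[O+])<-[P](C1CCCCC1)(C1CCCCC1)C1CCCCC1`

Sitting next to the metal are H5 and the alkene C3-C4, and C3 carries a carbon with a phenyl group and a ring holding two ketones, a methoxy group and two hydroxyl groups. The step, drawn out: `[RhH:5]<-1(<-[C-:1]#[O+])(<-[CH2:4]=[CH:3]1[C@H](c1ccccc1)[C@]1(O)C(=O)C=C(OC)C(=O)[C@@H]1O)(<-[C-]#[O+])<-[P](C1CCCCC1)(C1CCCCC1)C1CCCCC1>>[Rh:5](<-[C-:1]#[O+])(<-[P](C1CCCCC1)(C1CCCCC1)C1CCCCC1)([C@H:3]([CH3:4])[C@@H]([C@]1(O)C(=O)C=C(OC)C([C@@H]1O)=O)c1ccccc1)<-[C-]#[O+]` The step is a hydride shift from rhodium to the end carbon of a bound alkene. The ligands of Rh5 at the start include tricyclohexylphosphine and two carbon monoxide ligands. By the drawing, C4-H5 forms, and Rh5-H5 and Rh5-C4 break. A neural network potential named OrbMol v2 produced energies and geometries.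

Given the structures, the kind of step and a remark on the starting form, and no number, the forecaster pictured a saturated metal centre, roughly a trigonal bipyramid, with the alkene in the equatorial plane and H5 roughly perpendicular to the C3-C4 axis. It reasoned that the alkene had to turn before C4 could reach H5, and that this turn gave up the back-donation that favoured the resting orientation. It took the two carbon monoxide ligands to drain the metal and loosen the hydride, and the bulky, strongly donating phosphine to favour a drop in coordination number. Placing the metal on C3 looked costly to it, since the phenyl-bearing carbon and the heavily substituted ring were pressed towards the cyclohexyl groups and carbonyls, and it put the barrier somewhat above that of a simple terminal alkene. It read the end as an unsaturated secondary alkyl, where the new carbon-hydrogen and metal-alkyl bonds did not quite repay what was lost, leaving the step uphill even with help from a weak agostic contact or a nearby oxygen donor. For the saddle point it pictured a compact hydride transfer, with Rh5-H5 only slightly stretched and C4-H5 still long, as it took hydride migration to be early in carbon-hydrogen formation.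

Now the calculation, geometry first. At the start the alkene lies across the line from Rh5 to H5, so its turn is part of the climb. Rh5-H5 is 1.55 Å at the start and 1.62 Å at the transition state. The guess of 1.65 Å for Rh5-H5 in the transition structure came out 0.03 Å too long. At the saddle point C4-H5 is 1.59 Å, at the end 1.09 Å. On C4-H5 in the transition state the forecaster offered 1.70 Å, which is 0.11 Å too long. At the saddle point Rh5-C4 is 2.22 Å. At the transition state Rh5-C3 comes to 2.15 Å. C3-C4 is 1.44 Å at the saddle, against 1.40 Å at the start and 1.53 Å at the end. The angle Rh5-H5-C4 is 87° in the transition structure. At the transition state the angle C3-Rh5-H5 comes to 75°. Rh5-C1 is 1.93 Å at the start, 1.90 Å in the transition state and 1.90 Å at the end.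

Then the energies. OrbMol v2 approximates ωB97M-V/def2-TZVPD, and a small network taught at this level on like steps corrected its electronic energies. One arrangement of the ligands was computed. Gas-phase electronic energy is meant, measured from the starting minimum. The step needs a climb of 16.0 kcal/mol to the saddle point. The barrier rests on a single initial conformer. The guess for the barrier, 15.0 kcal/mol, came out 1.0 kcal/mol too low. The end lies 7.3 kcal/mol below the start. For end minus start the forecast came to 5.0 kcal/mol, 12.3 kcal/mol too high. Zero-point energy is not part of the electronic energies, while a hydrogen moves in this step. Only this step of the cycle was calculated.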